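`Cc1c(N)[cH:8][cH:5][o:4]1`

Question: how does the shift of H5 from C5 to C8 in `Cc1[o:4][cH:5][cH:8]c1N` run along its path, where does its transition state lie, and how high is its barrier?

The reactant is a five-membered ring that holds one oxygen, O4. C5 is bonded to O4, to C8 and to H5. C8 bears a hydrogen of its own, and its other ring neighbour is the carbon that carries the amino group. The methyl group sits on the remaining ring carbon, which is the second neighbour of O4. With labels the step is `Cc1c(N)[cH:8][cH:5][o:4]1>>CC1=C(N)[CH2:8][C-:5]=[O+:4]1`. Two bonds change as drawn: C5-H5 breaks and C8-H5 forms. In the product `CC1=C(N)[CH2:8][C-:5]=[O+:4]1` C8 is a methylene carbon, C5 has no hydrogen and is drawn with a negative formal charge, and O4 is drawn with a positive one. H5, C5 and C8 are the reacting atoms, so the transition state contains a ring of three atoms.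

The forecaster reasoned that the step trades an intact ring for a divalent carbon at C5. It reasoned that donation from the neighbouring oxygen would repay only part of that cost. The forecaster thought the amino group would do little for C5 since the new methylene carbon would stand between them. The reverse shift was expected to be easy, so the forward barrier should lie only slightly above the reaction energy. Because the step should cost so much energy, the forecaster expected a late transition state. The forecaster argued that H5 would have to move away from C5 before it could bond to C8, so that C5-H5 would change before C8-H5. A single migration over one saddle point was expected, in one stage.

Two conventions are needed for the walk along the path. For the energies, barriers are counted from the minimum at the reactant end of the path; unless something else is named they are given in electronic energy, in the gas phase, at B3LYP-D3(BJ)/def2-SVP. For the bonds, bond orders are Wiberg bond orders in the IAO basis and charges are IAO charges.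

The place to look near the reactant end is H5 and its two carbon partners: 8% into the stretch of the path in which the bonds change, the electronic energy at B3LYP-D3(BJ)/def2-SVP in the gas phase stands at 45.7 kcal/mol above the minimum at the reactant end of the path; C8-H5 is 1.73 Å long (bond order 0.07), C5-H5 is 1.14 Å long (0.87).

The next thing to watch is the same pair of distances at the top of the profile. There, 49% into that stretch the energy stands at 69.4 kcal/mol; C8-H5 is 1.28 Å long (bond order 0.49), C5-H5 is 1.36 Å long (0.41).

How high is the top? The calculation gives a 69.4 kcal/mol barrier in electronic energy above the minimum at the reactant end of the path at B3LYP-D3(BJ)/def2-SVP in the gas phase. A second calculation on the same geometries gives a 65.9 kcal/mol barrier in electronic energy above the minimum at the reactant end of the path at ωB97M-V/def2-TZVP//B3LYP-D3(BJ)/def2-SVP in the gas phase. On the height, the blind forecast of 70.0 kcal/mol for the barrier in electronic energy above the minimum at the reactant end of the path at B3LYP-D3(BJ)/def2-SVP in the gas phase came out 0.6 kcal/mol too high, which counts as a hit.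

On the place of the saddle point, the blind forecast that the transition state would be late does not hold: judged by how far the bond changes have come, the transition state is central.

On the sequence of the two bonds to H5, the forecast that C5-H5 would change before C8-H5 along the path stays open: the calculation does not settle it.

On the form of the path as a whole, the forecast that the path would run in one stage holds: the path runs in one stage.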